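`[CH2:2]=[CH:1][CH:9]=[CH2:6].c1cc(C[CH:4]=[O:7])ccn1`

The ring of reacting atoms has six members, C2, C1, C9, C6, O7 and C4, and the parent case as drawn is `[CH2:2]=[CH:1][CH:9]=[CH2:6].c1cc(C[CH:4]=[O:7])ccn1>>c1cc(C[C@@H:4]2[CH2:2][CH:1]=[CH:9][CH2:6][O:7]2)ccn1`. Read it around the ring. Two bonds form, C2-C4 and C6-O7, each running from one end of the diene to the aldehyde: C2 goes to the carbonyl carbon C4, and C6 goes to the carbonyl oxygen O7. C4-O7 drops to a single bond. C2-C1 drops to a single bond, C9-C6 drops to a single bond, and C1-C9 rises to a double bond. The drawn product has a six-membered ring with O7 in it, and the pyridine ring hangs off C4 through one methylene.

The aldehyde `[O:7]=[CH:4]Cc1ccncc1` is the same in all five members. The diene is what changes, and the change sits in one place: the group on C6. In the hydrogen member the diene is `[CH2:2]=[CH:1][CH:9]=[CH2:6]`, with a plain methylene at both ends. The other dienes are `[CH2:2]=[CH:1]/[CH:9]=[CH:6]/Br` for the bromo member, `[CH2:2]=[CH:1]/[CH:9]=[CH:6]/C(F)(F)F` for the trifluoromethyl member, `[CH2:2]=[CH:1]/[CH:9]=[CH:6]/F` for the fluoro member and `[CH2:2]=[CH:1]/[CH:9]=[CH:6]/Cl` for the chloro member. The group therefore stands directly on a reacting atom, the diene carbon that takes up O7, and C2 at the other end carries no group in any member.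

Sorting by what is drawn gives three sets. In the bromo, fluoro and chloro members a single bromine, fluorine or chlorine atom sits on C6. In the trifluoromethyl member the atom on C6 is carbon, and the three fluorines stand on that carbon. The hydrogen member has no group there at all. In the bromo product `Br[C@H:6]1[CH:9]=[CH:1][CH2:2][C@@H:4](Cc2ccncc2)[O:7]1`, bromine and O7 share C6.

Open for now: how high is each barrier, and which other quantity changes from member to member along with it?

The level is ωB97M-V/def2-TZVP//B3LYP-D3(BJ)/def2-SVP in the gas phase, the energies are given in electronic energy and a barrier is counted from the separated molecules, unless something else is named. Across the series, in rising order of the barrier in electronic energy above the separated molecules at ωB97M-V/def2-TZVP//B3LYP-D3(BJ)/def2-SVP in the gas phase: the fluoro member, 19.8 kcal/mol; the chloro member, 21.9 kcal/mol, and the bromo member, 22.3 kcal/mol, about the same; the hydrogen member, 23.7 kcal/mol; the trifluoromethyl member, 24.8 kcal/mol. The spread is a range of 5.0 kcal/mol between the lowest and the highest value of the barrier in electronic energy above the separated molecules at ωB97M-V/def2-TZVP//B3LYP-D3(BJ)/def2-SVP in the gas phase in the series.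

Next question: how much energy does the ring closure release? In rising order of the reaction energy in electronic energy between the separate, relaxed molecules of the two sides at ωB97M-V/def2-TZVP//B3LYP-D3(BJ)/def2-SVP in the gas phase: the fluoro member, -36.1 kcal/mol; the chloro member, -30.2 kcal/mol, and the bromo member, -29.6 kcal/mol, and the trifluoromethyl member, -29.6 kcal/mol, and the hydrogen member, -29.3 kcal/mol, about the same.

Now one distance at a time. How long is the C2-C4 contact at the transition state in each member? In the optimised structures, in rising order of the length of C2-C4 at the transition state: the bromo member, 1.92 Å, and the chloro member, 1.93 Å, about the same; the trifluoromethyl member, 2.01 Å, and the fluoro member, 2.02 Å, and the hydrogen member, 2.02 Å, about the same. Does the barrier go along with that distance?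

Among the five members, in four of the six pairs that differ in both, the lower barrier in electronic energy above the separated molecules at ωB97M-V/def2-TZVP//B3LYP-D3(BJ)/def2-SVP in the gas phase goes with the shorter C2-C4 distance at the transition state, in the other two with the longer: the two do not go one way together; in three further pairs the barrier differs though that distance does not.

The other new bond is C6-O7. For it the calculation has a C6-O7 distance of 2.07 Å at the transition state of the hydrogen member, a C6-O7 distance of 2.16 Å at the transition state of the bromo member and a C6-O7 distance of 2.04 Å at the transition state of the trifluoromethyl member. Two more complete the set: a C6-O7 distance of 2.08 Å at the transition state of the fluoro member and a C6-O7 distance of 2.15 Å at the transition state of the chloro member. Does the barrier go along with the C6-O7 distance?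

Among the five members, in five of the seven pairs that differ in both, the lower barrier in electronic energy above the separated molecules at ωB97M-V/def2-TZVP//B3LYP-D3(BJ)/def2-SVP in the gas phase goes with the longer C6-O7 distance at the transition state, in the other two with the shorter: the two do not go one way together; in two further pairs the barrier differs though that distance does not.

Next, bond orders: bond orders are Wiberg bond orders in the IAO basis, at B3LYP-D3(BJ)/def2-SVP. For the parent, the two forming bonds have made 42% of their change in bond order on average at the transition state of the hydrogen member, and the transition state of the hydrogen member is central. Beside it, the two forming bonds have made 43% of their change in bond order on average at the transition state of the trifluoromethyl member, and the transition state of the trifluoromethyl member is central. Then come the three members with one atom on C6: the two forming bonds have made 39% of their change in bond order on average at the transition state of the bromo member, the two forming bonds have made 39% of their change in bond order on average at the transition state of the chloro member, and the two forming bonds have made 39% of their change in bond order on average at the transition state of the fluoro member. For these three, the transition state of the bromo member is early, the transition state of the chloro member is early and the transition state of the fluoro member is early.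

How evenly do the two bonds change at the transition state? In rising order of the synchronicity at the transition state: the bromo member, 0.64, and the chloro member, 0.65, about the same; the fluoro member, 0.73; the trifluoromethyl member, 0.82, and the hydrogen member, 0.83, about the same.

Which of the two new bonds has come further in the bromo, chloro and fluoro members? At the transition state of the chloro member, C2-C4 is further along than C6-O7, and at the transition state of the fluoro member, C2-C4 is further along than C6-O7. Likewise, at the transition state of the bromo member, C6-O7 is less advanced than C2-C4.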